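`[CH2:6]=[N+:9]=[N-:5].C[C:7](C)=[N:2]C(F)(F)F`

A: In which ring of atoms do the bonds change in this step, and how high is the climb to get there?

B: Let us begin with that ring. It has five atoms, C6, N9, N5, N2 and C7, and the step as drawn is `[CH2:6]=[N+:9]=[N-:5].C[C:7](C)=[N:2]C(F)(F)F>>C[C:7]1(C)[CH2:6][N:9]=[N:5][N:2]1C(F)(F)F`. As drawn, from left to right, this step is a 1,3-dipolar cycloaddition of a diazo compound to an imine. Partner A is `[CH2:6]=[N+:9]=[N-:5]`, which bears N5, C6 and N9, and partner B is `C[C:7](C)=[N:2]C(F)(F)F`, which bears N2 and C7.

Now read the drawing atom by atom. C6 is the methylene end of partner A, N9 is its middle atom, and N5 is its other end. In partner B, C7 carries two methyl groups, and N2 carries the trifluoromethyl group. Two bonds form, C6-C7 and N5-N2, and they close the ring. C6-N9 drops to a single bond, and C7-N2 drops to a single bond. The formal charges on N9 and N5 are gone in the product, where those two atoms sit in the ring joined by a double bond.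

That leaves several open questions. Do the two new bonds grow at one pace, or does one run ahead? How high is the barrier? Which partner gives electrons to the other, and what does each pay to bend into shape?

Take the geometry to begin with. The optimised saddle point has C6-C7 at 1.98 Å and N5-N2 at 2.40 Å at the transition state. The path closes with C6-C7 measuring 1.55 Å at the product end of the path and N5-N2 measuring 1.39 Å.

How far has each bond come? Charges are IAO charges and bond orders are Wiberg bond orders in the IAO basis, at B3LYP-D3(BJ)/def2-SVP. The saddle point carries a C6-C7 bond order of 0.50 at the transition state and an N5-N2 bond order of 0.22. The old bonds in the same structure show a C6-N9 bond order of 1.18 and a C7-N2 bond order of 1.39. C6-C7 stands at 51% of its change in bond order, and N5-N2 stands at 20% of its change in bond order. Along the path N5-N2 lags behind C6-C7. On average the two forming bonds stand at 36% of their change in bond order at the transition state, and this is an early transition state. Along the whole route, the path has a single stage.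

Next comes the height of the climb. Here energies are given in electronic energy at ωB97X-D/def2-TZVP//B3LYP-D3(BJ)/def2-SVP in the gas phase, unless something else is named, and a barrier is counted from the separated molecules. The calculation arrives at a barrier of 16.9 kcal/mol in electronic energy above the separated molecules at ωB97X-D/def2-TZVP//B3LYP-D3(BJ)/def2-SVP in the gas phase.

Which way do the electrons go? Look at the frontier orbitals of the two partners. The gap from the HOMO of partner A to the LUMO of partner B at B3LYP-D3(BJ)/def2-SVP, 4.9 eV, is smaller than the gap from the HOMO of partner B to the LUMO of partner A at B3LYP-D3(BJ)/def2-SVP, 6.3 eV. In the charges, partner A has given up 0.28 e of charge at the transition state, and partner B has taken up 0.28 e of charge at the transition state.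

And the price of bending each partner into shape? The electronic distortion energy of partner B at B3LYP-D3(BJ)/def2-SVP in the gas phase, 16.0 kcal/mol, is smaller than that of partner A, 18.0 kcal/mol. Set against the attraction between the two, the 18.0 kcal/mol of electronic energy to distort partner A, the 16.0 kcal/mol of electronic energy to distort partner B and the electronic interaction energy of -21.7 kcal/mol between them add up to the barrier of 12.3 kcal/mol in electronic energy above the separated molecules at B3LYP-D3(BJ)/def2-SVP in the gas phase.

Where does the step end, once the ring stands? The two sides of the drawn equation are separated by a reaction energy in electronic energy between the separate, relaxed molecules of the two sides at ωB97X-D/def2-TZVP//B3LYP-D3(BJ)/def2-SVP in the gas phase that comes to -21.5 kcal/mol.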